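Here is your step, and you read it for what sits at the reacting atoms: `COC[C@H:8]1[CH:1]=[CH:4][CH2:3][N:2]=[N:5]1>>COC/[CH:8]=[CH:1]/[CH:4]=[CH2:3].[N:2]#[N:5]`. As drawn, from left to right, this step is a retro-Diels-Alder loss of dinitrogen from a 3,6-dihydropyridazine to a diene. What sits on C8? A hydrogen and a methoxymethyl group, and C8 is a stereocentre. What sits on C3? Two hydrogens and no other group. Each of these carbons is bonded to one nitrogen of the N2-N5 double bond: C8 to N5, C3 to N2. Beside them stands the ring double bond C1-C4, with C1 joined to C8 and C4 joined to C3. Which bonds change? C8-N5 breaks and C3-N2 breaks. N2-N5 rises to a triple bond, in dinitrogen, `N#N`. C1-C4 drops to a single bond, and C8-C1 and C4-C3 each rise to a double bond. The product is the diene `[CH2:3]=[CH:4]/[CH:1]=[CH:8]/COC`, with C8-C1 drawn trans and the stereocentre at C8 gone.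

As its zero a barrier has the reactant at its lowest located minimum; the barriers told here are electronic energies, all at B3LYP-D3(BJ)/def2-SVP; the geometries are those optimised in the gas phase, and a solvent model enters by single-point energies on them. For this step the calculation gives a barrier of 10.1 kcal/mol in a conductor-like polarizable continuum model of acetonitrile and of 10.7 kcal/mol in the SMD (solvation model based on density) continuum model of acetonitrile: the change of model shifts the barrier by +0.6 kcal/mol. With 345 steps of this class counted, the median of the shifts is +0.7 kcal/mol, and +0.5 kcal/mol to +0.9 kcal/mol is the span of eight in ten; this step, itself counted, lies within that span. When a further step of the class is taken up, the barrier in the SMD model of acetonitrile is estimated as the one in the conductor-like model of acetonitrile plus 0.7 kcal/mol, the margin being 0.2 kcal/mol, the span's greatest distance from the median; what the margin covers is the shift's spread among the counted steps, not a model's error. For the step at hand, 10.1 kcal/mol plus 0.7 kcal/mol gives 10.8 kcal/mol; in the SMD model of acetonitrile the calculation finds 10.7 kcal/mol; the two lie 0.1 kcal/mol apart, inside the margin; had nothing been added, 0.6 kcal/mol would lie between the two.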